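`CC(C[CH:2](C)C)[C:7](=O)[OH:4]>>CC1C[C:2](C)(C)[C:7]1=O.[OH2:4]`

As drawn, a branched carboxylic acid closes to a four-membered cyclic ketone and releases water. C2-C7 and O4-H2 form; C2-H2 and C7-O4 break. Is it the hydroxyl oxygen of the acid group whose charge turns most toward negative on the way to the transition state?

The acid is `CC(C[CH:2](C)C)[C:7](=O)[OH:4]`; the ketone is `CC1C[C:2](C)(C)[C:7]1=O` and the water is `[OH2:4]`. For the ketone and the water, where the path ends, the product molecules lie side by side in one complex.

The IAO charges on the named atoms, at B3LYP-D3(BJ)/def2-SVP, in e, each at the reactant end of the path, at the transition state and at the product end: C2 -0.08, -0.13, -0.01; H2 0.11, 0.29, 0.34; O4 -0.47, -0.62, -0.69; C7 0.52, 0.45, 0.39.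

O4 is the hydroxyl oxygen of the acid group, bonded to the carbonyl carbon C7, and the largest shift toward negative charge among the named atoms on the way to the transition state is O4's: 0.15 e. H2 is the lone hydrogen on the tertiary carbon C2, which also carries two methyl groups, and among the named atoms H2 has become more positive by 0.18 e on the way to the transition state, more than any other.

Again reactant end, transition state, product end of the path: the Wiberg orders (IAO basis, at B3LYP-D3(BJ)/def2-SVP) of the bonds that change: C2-C7 0.00, 0.35, 0.93; O4-H2 0.00, 0.43, 0.88; C2-H2 0.93, 0.30, 0.00; C7-O4 1.08, 0.43, 0.01.

C2-H2 is the bond from the tertiary carbon to its hydrogen, and C2-C7 is the bond that closes the ring of the ketone; at the transition state C2-H2, which breaks, has gone through 68% of its change in bond order, the most among the bonds that form or break, and C2-C7, which forms, through 38%, the least. A synchronicity of 1 would mean that the bonds that form or break (C2-C7, O4-H2, C2-H2 and C7-O4) have all gone through the same share of their change in bond order at the transition state; it is 0.87. The Wiberg orders of an atom's own changing bonds, summed at the reactant end of the path, then at the transition state, then at the product end: O4 (O4-H2 and C7-O4): 1.08, 0.86, 0.89, with a value at the transition state that is neither its lowest nor its highest by as much as 0.10; H2 (O4-H2 and C2-H2): 0.93, 0.73, 0.88, with its lowest value at the transition state.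

The reacting atoms C2, H2, O4 and C7 form a ring of four atoms at the transition state. For this step of the acid the calculation gives an 89.1 kcal/mol barrier in electronic energy above the minimum at the reactant end of the path at ωB97M-V/def2-TZVP//B3LYP-D3(BJ)/def2-SVP in the gas phase.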